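The triazine `C[c:6]1nc[cH:5][n:1][n:3]1` carries a methyl group on C6 and a hydrogen on C5, and the ring nitrogens N1 and N3 between these two carbons bear no substituent. The alkyne `OC[C:2]#[CH:7]` carries a hydroxymethyl group on C2 and a hydrogen on C7. The whole reaction as drawn is `C[c:6]1nc[cH:5][n:1][n:3]1.OC[C:2]#[CH:7]>>C[c:6]1nc[cH:5][cH:7][c:2]1CO.[N:1]#[N:3]`. As drawn, from left to right, this step is a Diels-Alder reaction of a triazine or pyridazine with an alkyne in which dinitrogen leaves in the same kinetic step. From the saddle point the path followed at this level leads down to the aromatic ring and dinitrogen and passes the bicyclic adduct's geometry without stopping at a minimum. The left side holds a six-membered ring with three nitrogen atoms and a three-carbon primary alcohol with a terminal triple bond. The right side holds the pyridine `C[c:6]1nc[cH:5][cH:7][c:2]1CO`, a six-membered ring with one nitrogen atom, and dinitrogen `[N:1]#[N:3]`, a molecule of two atoms joined by a triple bond. Two bonds are new on the product side: C6-C2 and C5-C7. Two bonds are gone: C6-N3 and N1-C5. The new bonds join the methyl-bearing ring carbon to the alkyne carbon with the hydroxymethyl group, and the ring carbon C5 to the terminal alkyne carbon C7. In the pyridine, the methyl and hydroxymethyl groups stand on neighbouring ring atoms, C6 and C2. C2 and C7 take the ring positions that N3 and N1 hold in the triazine. The triple bond C2-C7 of the alkyne is a ring bond of the pyridine, and N3-N1, a ring bond of the triazine, is the triple bond of dinitrogen. Both reaction energies are differences between the separate, relaxed molecules of the two sides, product side less reactant side; throughout this class two molecules become two others; the geometries, the harmonic frequencies and the energies all come from one level, B3LYP-D3(BJ)/def2-SVP in the gas phase; free energies are for ideal gases at 298.15 K, each species at 1 atm. The electronic reaction energy of this step, -99.1 kcal/mol, becomes -94.3 kcal/mol in free energy: the correction amounts to +4.8 kcal/mol. The correction splits into +1.6 kcal/mol from zero-point energy and thermal enthalpy and +3.2 kcal/mol from the entropy term. Leaving the class aside and counting all 2,071 computed steps in which two molecules become two others, none larger than 23 non-hydrogen atoms, the correction has a median of +1.9 kcal/mol, and four in five lie between +0.1 kcal/mol and +3.7 kcal/mol; for a step whose class is not counted, that gives: electronic reaction energy plus 1.9 kcal/mol, margin 1.8 kcal/mol. A step run backwards has the opposite correction, though, so that estimate holds only for steps like those counted. Within the class, over 156 counted steps, the correction has its median at +3.9 kcal/mol; +2.1 kcal/mol to +4.9 kcal/mol holds four of five; the step told here stands inside that range. On a further step of the class the estimate of the reaction energy in free energy is its electronic reaction energy plus 3.9 kcal/mol, give or take 1.8 kcal/mol, as far as that range reaches from the median; the margins told here describe the correction's spread, not the reaction energy's accuracy. Worked on this step, the rule by the count of molecules gives -97.2 kcal/mol; computed: -94.3 kcal/mol; 2.9 kcal/mol apart, outside the count's margin of 1.8 kcal/mol. The class's rule, worked likewise: -99.1 kcal/mol plus 3.9 kcal/mol gives -95.2 kcal/mol, 0.9 kcal/mol from the computed -94.3 kcal/mol, inside the class's margin of 1.8 kcal/mol; of the two the class's rule lands nearer.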